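`[H]/N=[C:5](/[CH3:7])[CH2:9][N:6]=O`

The reacting atoms lie around an imine carbon: C5 bears a methyl carbon, C7, a methylene carbon, C9, and a double bond to a nitrogen that carries one hydrogen, while C9 bears the nitroso nitrogen N6, which ends the chain with its oxygen: `[H]/N=[C:5](/[CH3:7])[CH2:9][N:6]=O>>N=[C:5]=[CH2:9].O=[N:6][CH3:7]`. In this step, as in every member of its class, a carbon-nitrogen bond forms, a carbon-carbon bond breaks, a carbon-nitrogen bond breaks and a carbon-carbon single bond becomes a double bond; the members are steps that start from one molecule, all from two public data sets and recomputed here. Membership goes by the changing bonds and by which of them share an atom, not by what else the molecule bears; the largest member has 10 non-hydrogen atoms. The reactant `[H]/N=[C:5](/[CH3:7])[CH2:9][N:6]=O` is one open-chain imine, uncharged as drawn, and its two multiple bonds are the carbon-nitrogen double bond at C5 and the nitrogen-oxygen double bond at N6. In the step, C7-C5 breaks and C7-N6 forms, which places the methyl carbon on the nitroso nitrogen. C9-N6 breaks as well, which severs the one link between the nitroso unit and the rest of the chain. At the saddle point the reacting atoms C5, C7, N6 and C9 form a ring of four atoms. Two molecules result. In the ketenimine `[CH2:9]=[C:5]=N`, C9-C5 rises to a double bond, and C5 now bears two double bonds, one to C9 and one to nitrogen, with C9 a terminal methylene. In the nitrosomethane `[CH3:7][N:6]=O`, N6 now bears C7 and its oxygen. Measured from the minimum at the reactant end of the path, the two barriers share one level, B3LYP-D3(BJ)/def2-SVP, which also gave geometries and harmonic frequencies; the gas counts as ideal, 1 atm, 298.15 K; in this class one molecule passes through the saddle point. Three terms lead from the electronic barrier to the free energy of activation: zero-point energy, thermal enthalpy, and minus the temperature times the entropy, each as a change. This step has an electronic barrier of 76.2 kcal/mol; in free energy it stands at 73.3 kcal/mol: a correction of -2.9 kcal/mol. In the 387 steps counted for this class the median correction is -1.9 kcal/mol, four in five from -3.4 kcal/mol to -0.8 kcal/mol; this step's correction lies inside that range. A margin of 1.5 kcal/mol around the electronic barrier less 1.9 kcal/mol took in at least four in five of these steps: keep it for a further step. Applied here the rule yields 74.3 kcal/mol, the calculation 73.3 kcal/mol; that leaves 1.0 kcal/mol, which is inside the margin.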